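The reactant `Nc1cc[cH:6][nH:8]1` is a five-membered ring of four carbons and one nitrogen. The ring nitrogen N8 carries one hydrogen, and it has a ring carbon on either side. One of these carbons bears the amino group. The other one is C6, which carries only the hydrogen H6. So the two reacting ring atoms are direct neighbours, and the amino group stands on the opposite side of N8 from C6.

In the product `NC1=CC=[C-:6][NH2+:8]1` the former H6 sits on N8. The nitrogen now holds two hydrogens and is drawn with a positive formal charge, while C6 has no hydrogen and is drawn with a negative formal charge. Two bonds change as drawn: C6-H6 breaks and N8-H6 forms. The moving hydrogen, the carbon it leaves and the nitrogen it reaches make up a ring of three atoms at the transition state.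

Several things are open. How high is the barrier for a shift between two neighbouring ring atoms? Where along the path does the transition state lie? How do the two bonds to H6 stand relative to each other there? And does everything happen in one go?

Two conventions are needed for the walk along the path. For the energies, the level is B3LYP-D3(BJ)/def2-SVP in the gas phase and the energies are given in electronic energy, unless something else is named; a barrier is counted from the minimum at the reactant end of the path. For the bonds, by bond order is meant the Wiberg bond order in the IAO basis.

The place to look near the reactant end is H6 itself, with its distance to the carbon that holds it and to the nitrogen next door. At this level, 12% into the stretch of the path in which the bonds change, the energy at B3LYP-D3(BJ)/def2-SVP stands at 62.2 kcal/mol; N8-H6 is 1.58 Å long (bond order 0.07), C6-H6 is 1.16 Å long (0.85).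

The next thing to look for is the top of the profile. How high is it? The calculation gives a 92.1 kcal/mol barrier in electronic energy above the minimum at the reactant end of the path at B3LYP-D3(BJ)/def2-SVP in the gas phase, and on the same geometries it gives an 89.7 kcal/mol barrier in electronic energy above the minimum at the reactant end of the path at ωB97M-V/def2-TZVP//B3LYP-D3(BJ)/def2-SVP in the gas phase.

Where does that top lie? According to the calculation, the transition state comes at 57% of the stretch of the path in which the bonds change, and the transition state is late.

How far has each of the two bonds to H6 come at that point? The bond orders say that at the transition state, C6-H6 and N8-H6 are about equally far along. Measured along the path as a whole, C6-H6 is half changed at 47% of the stretch of the path in which the bonds change, and N8-H6 is half changed at 50% of that stretch.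

Is there any pause between the two events? At this level, along the path the bonds change in one stage.

What remains is the product end, where the question is how H6 stands to N8 and to the carbon it has left, and what the energy is there. At this level, 93% into the stretch of the path in which the bonds change, the energy at B3LYP-D3(BJ)/def2-SVP stands at 85.9 kcal/mol; N8-H6 is 1.04 Å long (bond order 0.80), C6-H6 is 1.78 Å long (0.07).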